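A: The forecaster could see the structures, the bonds that change, the level and the medium.

B: And what stayed hidden from it?

A: Every number of the calculation. Here is the step: `COc1ccccc1[C:4]1=[CH:5][CH:9]=[CH:7][C@@:3]1(C)[CH:8]=O>>COc1ccccc1[C@:4]1([CH:8]=O)[CH:5]=[CH:9][CH:7]=[C:3]1C`.

B: What can be read off the drawing?

A: The drawn ring has five carbons. C3 is saturated and carries a methyl group and the formyl carbon C8, while C4 carries the aryl group with its methoxy substituent. In the product, C4 holds both the aryl group and C8, and C3 keeps the methyl group. C8-C3 breaks and C8-C4 forms. C3-C7 and C5-C9 rise to double bonds, while C4-C5 and C9-C7 drop to single bonds. The step drawn here, read from left to right, is a [1,5]-sigmatropic shift of an acyl group around a cyclopentadiene ring.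

B: What did the forecaster make of that?

A: The forecaster reasoned that C8 could keep a partial bond to both ring carbons in a three-center arrangement. It reasoned that the carbonyl oxygen would help to accept electron density in that bridging geometry. It expected a barrier below that of an alkyl shift and above that of a hydrogen shift.

B: And the position of the saddle point?

A: The forecaster thought that the aryl group would lose its conjugation with the diene in the product. It expected a somewhat less stable product and a mildly uphill step. The forecaster argued that the shift would be nearly symmetric by nature, and that the energy difference would displace the saddle point only slightly. It concluded that the transition state would be central.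

B: And the two partial bonds?

A: The forecaster pictured both as long in a bridging arrangement. It expected C8-C3 to be stretched somewhat beyond C8-C4.

B: Now the energy. How high is the climb?

A: Barriers are counted from the reactant at its lowest located minimum; unless something else is named they are given in free energy (harmonic, 1 atm), in the gas phase, at PBE0-D3(BJ)/def2-SVP//B3LYP-D3(BJ)/def2-SVP. The climb comes out as a barrier of 14.5 kcal/mol in free energy (harmonic, 1 atm) above the reactant at its lowest located minimum at PBE0-D3(BJ)/def2-SVP//B3LYP-D3(BJ)/def2-SVP in the gas phase. The blind forecast of 23.0 kcal/mol for the barrier in free energy (harmonic, 1 atm) above the reactant at its lowest located minimum at PBE0-D3(BJ)/def2-SVP//B3LYP-D3(BJ)/def2-SVP in the gas phase was 8.5 kcal/mol too high.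

B: And the balance of the two sides?

A: The calculation places a reaction energy of 5.0 kcal/mol in free energy (harmonic, 1 atm) between the separate, relaxed molecules of the two sides at PBE0-D3(BJ)/def2-SVP//B3LYP-D3(BJ)/def2-SVP in the gas phase.

B: What does the saddle point look like?

A: The optimised structure has a single imaginary frequency of 432i cm-1. The path opens with C8-C3 measuring 1.55 Å at the reactant end of the path, and the saddle point has C8-C3 measuring 1.91 Å at the transition state. The forecast of 2.15 Å for C8-C3 was 0.24 Å too long. The path closes with C8-C4 measuring 1.55 Å at the product end of the path, and the saddle point has C8-C4 measuring 1.89 Å at the transition state. The forecast of 2.05 Å for C8-C4 was 0.16 Å too long.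

B: How far have the bonds come there?

A: Charges are IAO charges and bond orders are Wiberg bond orders in the IAO basis, at B3LYP-D3(BJ)/def2-SVP. The saddle point has a bond order of 0.42 for C8-C4 at the transition state and a bond order of 0.42 for C8-C3. Within the ring stand a bond order of 1.30 for C3-C7 and a bond order of 1.45 for C5-C9. Beside them stand a bond order of 1.27 for C4-C5 and a bond order of 1.42 for C9-C7. C8-C4 stands at 46% of its change in bond order, and C8-C3 stands at 57% of its change in bond order. The two forming and breaking bonds have made 52% of their change in bond order on average.

B: So where does the saddle point stand on the path?

A: The blind forecast that the transition state would be central holds: the saddle point is central.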